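Let me read the drawing first. One partner is `C[C:9](N)=[CH2:7]`. C9 carries a methyl group and an amino group, and its double bond runs to the methylene end C7. The other partner is `[H]/[N:4]=[C:6](/N)[CH3:2]`. C6 carries an amino group and the methyl carbon C2, and its double bond runs to N4. N4 has one hydrogen of its own. H2 sits on C2. I write the step out: `C[C:9](N)=[CH2:7].[H]/[N:4]=[C:6](/N)[CH3:2]>>C[C:9](N)([NH:4][C:6](N)=[CH2:2])[CH3:7]`.

Now I list what must change. C2-H2 breaks. C7-H2 forms. C9-N4 forms. So two bonds form and one breaks. C6-C2 rises to a double bond. N4-C6 drops to a single bond. C9-C7 drops to a single bond. I take H2 as the first atom to track. It leaves C2 and lands on C7. N4 is the second atom to track. It ends on C9, stays on C6 and keeps its own hydrogen. In the drawn product C9 has four neighbours: the methyl group, the amino group, N4 and C7. C7 has become a methyl group, and C2 is now a methylene end on C6. I count the ring of reacting atoms: C2, H2, C7, C9, N4, C6. That makes six atoms at the transition state.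

What would one expect from this? The forecaster pictured the step as an ene reaction. The forecaster reasoned that the amino group on C9 would push density onto C7. It expected C7 to accept a hydrogen arriving with some protonic character. The forecaster argued that the neighbouring amidine unit would carry the negative character developing on C2. It thought that C2-H2 would lengthen ahead of C7-H2 shortening. It reasoned that C9 would turn electrophilic only once H2 had largely moved to C7, and that N4 would then swing in. The forecaster concluded that the path would cross one saddle point in two stages, with hydrogen transfer first and closure at N4 second. It argued that considerable charge separation would build up at the transition state. It judged that the transition state would be late, with the hydrogen transfer nearly complete. It expected no strong pairing of the partners to lower the barrier, which should then lie in the range of thermal ene reactions of unactivated partners.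

That leaves four things to test: the height, the order, the place of the saddle point and the shape of the path. I take them one at a time. First the conventions. Energies are given in electronic energy at B3LYP-D3(BJ)/def2-SVP in the gas phase, unless something else is named, and a barrier is counted from the complex of the two partners. Bond orders are Wiberg bond orders in the IAO basis.

Where is the saddle point? The transition state comes at 29% of the stretch of the path in which the bonds change. I stop there and look at the bonds to H2 and at C9-N4. 29% into the stretch of the path in which the bonds change, the electronic energy at B3LYP-D3(BJ)/def2-SVP in the gas phase stands at 38.2 kcal/mol above the complex of the two partners; C7-H2 is 1.26 Å long (bond order 0.62), C9-N4 is 2.43 Å long (0.21), C2-H2 is 1.62 Å long (0.29). Which of them stands back at that point? At the transition state, C9-N4 is less advanced than C7-H2, and at the transition state, C9-N4 is less advanced than C2-H2. The blind forecast that the transition state would be late does not hold: judged by how far the bond changes have come, the transition state is central.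

How high is that? The climb comes out as a 38.2 kcal/mol barrier in electronic energy above the complex of the two partners at B3LYP-D3(BJ)/def2-SVP in the gas phase. Next to it stands a 44.2 kcal/mol barrier in electronic energy above the complex of the two partners at ωB97M-V/def2-TZVP//B3LYP-D3(BJ)/def2-SVP in the gas phase. On the height, the blind forecast of 34.0 kcal/mol for the barrier in electronic energy above the complex of the two partners at B3LYP-D3(BJ)/def2-SVP in the gas phase lies 4.2 kcal/mol under the calculated value.

Now the sequence. How do the three bonds spread along the stretch? C2-H2 is half changed at 23% of the stretch of the path in which the bonds change, and C7-H2 is half changed at 25% of that stretch. C9-N4 is half changed at 57% of that stretch. For the closure at N4, along the path C2-H2 changes before C9-N4, and along the path C7-H2 changes before C9-N4. As to the two bonds at H2, the blind forecast that C2-H2 would change before C7-H2 along the path does not hold: along the path C2-H2 and C7-H2 change together. The forecast that the path would run in two stages does not hold: the path runs in one stage.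

I go on to a point on the far side of the saddle point. What I watch there is C9-N4. 76% into the stretch of the path in which the bonds change, the electronic energy at B3LYP-D3(BJ)/def2-SVP in the gas phase stands at 24.8 kcal/mol above the complex of the two partners; C7-H2 is 1.11 Å long (bond order 0.89), C9-N4 is 1.95 Å long (0.63), C2-H2 is 2.09 Å long (0.05). At 76% of that stretch the path is not yet at its end: the energy there lies 24.5 kcal/mol above the minimum at the product end of the path. The step comes to a 0.3 kcal/mol reaction energy in electronic energy between the minima at the two ends of the path at B3LYP-D3(BJ)/def2-SVP in the gas phase.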